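The reactant `CC(=O)[N:1]1[CH:6]=[C:5](C2OCCO2)[CH2:4]1` is built on a four-membered ring. N1 is bonded to the carbonyl carbon of an acetyl group, to C6 and to C4; a dioxolane ring sits on C5, C6 carries one hydrogen, and C4 is a methylene carbon bonded to C5. The step as drawn is `CC(=O)[N:1]1[CH:6]=[C:5](C2OCCO2)[CH2:4]1>>CC(=O)/[N:1]=[CH:6]/[C:5](C1OCCO1)=[CH2:4]`. As drawn, from left to right, this step is a ring opening of N-acyl-2-azetines to N-acyl-1-azadienes. One bond breaks, N1-C4. N1-C6 rises to a double bond, C5-C4 rises to a double bond, and C6-C5 drops to a single bond. In the product the four-membered ring is gone: the chain runs through C4, C5, C6 and N1, with the acetyl group still on N1 and the dioxolane ring still on C5. No hydrogen changes its place in the drawing.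

How far has N1-C4 stretched at the saddle point, and how do N1-C6, C5-C4 and C6-C5 stand there? In what follows, bond orders are Wiberg bond orders in the IAO basis and charges are IAO charges, at B3LYP-D3(BJ)/def2-SVP. The optimised structures have N1-C4 measuring 1.48 Å at the reactant end of the path and N1-C4 measuring 2.06 Å at the transition state. The breaking bond shows a bond order of 0.56 for N1-C4, and N1-C4 has covered 46% of the way to its product bond order. The saddle point also has a bond order of 1.40 for N1-C6, a bond order of 1.31 for C5-C4 and a bond order of 1.48 for C6-C5. The transition state is central, and along the path the bonds change in one stage.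

Does charge collect on either end of the breaking bond as the two atoms part? The nitrogen end shows -0.16 e on N1 at the reactant end of the path and -0.25 e on N1 at the transition state. The carbon end shows -0.13 e on C4 at the reactant end of the path and -0.11 e on C4 at the transition state.

How high is the climb to this structure, and where does the step end? For the energetics, energies are given in electronic energy at ωB97M-V/def2-TZVP//B3LYP-D3(BJ)/def2-SVP in the gas phase and a barrier is counted from the minimum at the reactant end of the path, unless something else is named. The calculation gives a barrier of 37.6 kcal/mol at ωB97M-V/def2-TZVP//B3LYP-D3(BJ)/def2-SVP in the gas phase, in electronic energy, above the minimum at the reactant end of the path. The path ends with a -9.6 kcal/mol reaction energy at ωB97M-V/def2-TZVP//B3LYP-D3(BJ)/def2-SVP in the gas phase, in electronic energy, between the minima at the two ends of the path.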